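Both paths in this case start from one pair of molecules, and both join them by the same kind of event: a ring closes between the three-atom diazo unit and the two carbons of an alkyne. One reactant is `CC(=O)[C:9](C)=[N+:5]=[N-:4]`, in which C9 carries a methyl group and an acetyl group and is bonded to N5, itself bonded to the terminal nitrogen N4. The other is `C[C:2]#[C:1]c1cccnc1`, an internal alkyne whose two carbons are distinct: C2 bears a methyl group, and C1 bears the pyridine ring. Each product has a ring of five atoms, made up of C9, N5, N4 and the two alkyne carbons. In each product C9-N5 drops to a single bond, and the link between C1 and C2, triple as drawn, is a double bond within the ring. The acetyl group, the methyl group on C9 and the pyridine ring are carried through untouched.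

The fork lies in how the ends pair up, and two new bonds form on each path. Path 2 is drawn as `CC(=O)[C:9](C)=[N+:5]=[N-:4].C[C:2]#[C:1]c1cccnc1>>CC(=O)[C@@:9]1(C)[N:5]=[N:4][C:2](C)=[C:1]1c1cccnc1`: C9 bonds to C1 and N4 bonds to C2, which places the pyridine ring on the ring carbon next to C9 and the methyl group on the carbon next to N4. Path 1 is drawn as `CC(=O)[C:9](C)=[N+:5]=[N-:4].C[C:2]#[C:1]c1cccnc1>>CC(=O)[C@@:9]1(C)[N:5]=[N:4][C:1](c2cccnc2)=[C:2]1C`: C9 bonds to C2 and N4 bonds to C1, and the two substituents have traded places.

Three questions are open. How far has each new bond come at each transition state? How high is each barrier, and how far apart do the two lie? And what separates the two transition states?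

For the progress of the bonds, by bond order is meant the Wiberg bond order in the IAO basis, at B3LYP-D3(BJ)/def2-SVP. In both transition states the reacting atoms form a ring of five atoms, and both are s-trans: the carbonyl group on C9 has its oxygen on the side of its bond to C9 away from the double bond C9-N5. Taking the pairing of path 2, C9-C1 stands at 25% of its change in bond order at the transition state of path 2, and N4-C2 stands at 31% of its change in bond order. Turning to the other pairing of ends, C9-C2 stands at 29% of its change in bond order at the transition state of path 1, and N4-C1 stands at 26% of its change in bond order.

The height of each saddle point comes next. Here the level is ωB97M-V/def2-TZVP//B3LYP-D3(BJ)/def2-SVP in the gas phase, energies are told in electronic energy and a barrier is measured from the separated molecules, save where something else is named. For the two saddle points, the barrier in electronic energy above the separated molecules at ωB97M-V/def2-TZVP//B3LYP-D3(BJ)/def2-SVP in the gas phase on path 1, 18.0 kcal/mol, and that on path 2, 17.6 kcal/mol, are about the same. Put as a gap, the barrier in electronic energy above the separated molecules at ωB97M-V/def2-TZVP//B3LYP-D3(BJ)/def2-SVP in the gas phase of path 2 and that of path 1 lie 0.4 kcal/mol apart, which counts as about the same. As a verdict, path 2 and path 1 lie too close to name a winner.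

What, then, separates the two structures? Set side by side, the two paths are about the same in the mean share of their change in bond order that the two forming bonds have made and the synchronicity, all at the transition state. Placed along the reaction coordinate, the transition state is early in both paths. Beyond the saddle points lie the two ring products, and the reaction energy in electronic energy between the separate, relaxed molecules of the two sides at ωB97M-V/def2-TZVP//B3LYP-D3(BJ)/def2-SVP in the gas phase on path 1, -49.7 kcal/mol, and that on path 2, -49.0 kcal/mol, are about the same. For comparison, the barrier in electronic energy above the separated molecules at B3LYP-D3(BJ)/def2-SVP in the gas phase on path 1, 14.5 kcal/mol, and that on path 2, 13.6 kcal/mol, are about the same.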